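In `C[C@H:4]1[CH:8]=[C:3](C(F)(F)F)[CH2:7][S:5]1(=O)=O>>C/[CH:4]=[CH:8]\[C:3](C(F)(F)F)=[CH2:7].O=[S:5]=O`, a methyl group sits on C4, directly bonded to S5, and a trifluoromethyl group sits on C3, which lies between C8 and C7 in the ring. C7 is a methylene carbon also bonded to S5, and S5 carries two oxygens. The ring of the reactant has five atoms. C4-S5 breaks and C7-S5 breaks, C4-C8 rises to a double bond, C3-C7 rises to a double bond, and C8-C3 drops to a single bond.

As drawn, from left to right, this step is a cheletropic loss of sulfur dioxide from a 3-sulfolene to a diene.

The forecaster reasoned that the methyl group on C4 would swing inward toward the carbon bearing the trifluoromethyl group. That rotation was expected to cost some energy. The methyl group should help slightly as its carbon loses sulfur. The forecaster thought the trifluoromethyl group would neither help nor hurt much. The forecaster reasoned that sulfur dioxide would be a very good leaving fragment, and that this would ease the step. For the energy of the reaction, the forecaster reasoned that two carbon-sulfur bonds would be traded for one further carbon-carbon pi bond and stronger sulfur-oxygen bonds in free sulfur dioxide. Conjugation in the diene should recover some energy, but the arrangement of the methyl group against the substituted carbon should cost a bit. The products should therefore lie above the reactant in electronic energy.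

Energies are given in electronic energy at ωB97M-V/def2-TZVP//B3LYP-D3(BJ)/def2-SVP in the gas phase, unless something else is named, and a barrier is counted from the reactant at its lowest located minimum. The calculation places the saddle point at a barrier of 38.7 kcal/mol in electronic energy above the reactant at its lowest located minimum at ωB97M-V/def2-TZVP//B3LYP-D3(BJ)/def2-SVP in the gas phase. On this height, the blind forecast of 37.0 kcal/mol for the barrier in electronic energy above the reactant at its lowest located minimum at ωB97M-V/def2-TZVP//B3LYP-D3(BJ)/def2-SVP in the gas phase was 1.7 kcal/mol too low, which counts as a hit.

Zero-point energy is the vibrational energy that a molecule retains even in its lowest state. With that term, the saddle point carries a barrier of 36.6 kcal/mol in electronic energy with zero-point energy above the reactant at its lowest located minimum at ωB97M-V/def2-TZVP//B3LYP-D3(BJ)/def2-SVP in the gas phase. Enthalpy is the next kind of energy. Here the step shows a barrier of 37.0 kcal/mol in enthalpy above the reactant at its lowest located minimum at ωB97M-V/def2-TZVP//B3LYP-D3(BJ)/def2-SVP in the gas phase. Next the calculation reports a barrier of 35.7 kcal/mol in free energy (harmonic, 1 atm) above the reactant at its lowest located minimum at ωB97M-V/def2-TZVP//B3LYP-D3(BJ)/def2-SVP in the gas phase. Two further treatments remain, the handling of low modes and the standard state. With the first of these the step has a barrier of 35.9 kcal/mol in free energy (low modes after Grimme, 1 atm) above the reactant at its lowest located minimum at ωB97M-V/def2-TZVP//B3LYP-D3(BJ)/def2-SVP in the gas phase. With the second, a barrier of 35.7 kcal/mol in free energy (harmonic, 1 M) above the reactant at its lowest located minimum at ωB97M-V/def2-TZVP//B3LYP-D3(BJ)/def2-SVP in the gas phase and a barrier of 35.9 kcal/mol in free energy (low modes after Grimme, 1 M) above the reactant at its lowest located minimum at ωB97M-V/def2-TZVP//B3LYP-D3(BJ)/def2-SVP in the gas phase stand side by side.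

The path also has a starting point of its own, the minimum at its reactant end. There the step shows a barrier of 38.5 kcal/mol in electronic energy above the minimum at the reactant end of the path at ωB97M-V/def2-TZVP//B3LYP-D3(BJ)/def2-SVP in the gas phase.

The step leads to the diene `C=C(/C=C\C)C(F)(F)F` and sulfur dioxide. The path closes with a reaction energy of 13.2 kcal/mol in electronic energy between the minima at the two ends of the path at ωB97M-V/def2-TZVP//B3LYP-D3(BJ)/def2-SVP in the gas phase. Beside it stands a reaction energy of 1.1 kcal/mol in electronic energy between the minima at the two ends of the path at B3LYP-D3(BJ)/def2-SVP in the gas phase. Beyond the path lies a reaction energy of 18.6 kcal/mol in electronic energy between the separate, relaxed molecules of the two sides at ωB97M-V/def2-TZVP//B3LYP-D3(BJ)/def2-SVP in the gas phase. The blind forecast of 16.0 kcal/mol for the reaction energy in electronic energy between the separate, relaxed molecules of the two sides at ωB97M-V/def2-TZVP//B3LYP-D3(BJ)/def2-SVP in the gas phase was 2.6 kcal/mol too low.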